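`C[N:9](O[C:3](O)=[O:8])[C:1]#N`

Which bonds have to be made and broken among N9, C3, C1 and O8 in `C[N:9](O[C:3](O)=[O:8])[C:1]#N>>C[N:9]1O[C:3]1(O)[O:8][C:1]#N`? A carbon-nitrogen bond forms, a carbon-oxygen bond forms, a carbon-nitrogen bond breaks and a carbon-oxygen double bond becomes a single bond: this step and the other members of its class, steps that start from one molecule, taken from two public data sets and computed anew, share this pattern of bonds. In the steps of one class the same bonds change and the same ones share an atom; the members have at most 9 non-hydrogen atoms.

What does the reactant hold? Its centre is N9, a nitrogen with three single bonds: one to a methyl group, one to C1 of the cyano group, and one to an oxygen that carries no label. That oxygen leads on to C3, a carbon with a double bond to O8 and a single bond to a hydroxyl group.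

What becomes of the cyano group? N9-C1 breaks and C1-O8 forms, and the cyano group ends up on O8.

What happens at C3? N9-C3 forms, and C3-O8 drops to a single bond.

What do the reacting atoms make at the saddle point? N9, C3, O8 and C1 form a ring of four atoms there.

What is new in the product `C[N:9]1O[C:3]1(O)[O:8][C:1]#N`? It has a three-membered ring of N9, C3 and the unlabelled oxygen. C3 now bears four single bonds: two in that ring, one to the hydroxyl group and one to O8. O8 links C3 to the cyano group, and N9 bears the methyl group beside its two ring bonds.

Both barriers count from the minimum at the reactant end of the path, at B3LYP-D3(BJ)/def2-SVP in the gas phase, with geometries and harmonic frequencies of that level; in this class one molecule passes through the saddle point. A barrier with zero-point energy is the electronic barrier plus the change in the energy that vibrations retain at absolute zero. In electronic energy the barrier is 81.9 kcal/mol, with zero-point energy 79.9 kcal/mol: this step's correction comes to -2.0 kcal/mol. The class is counted over 104 steps: their median correction is -1.8 kcal/mol, and four in five of them fall between -3.2 kcal/mol and -0.8 kcal/mol; the step told here lies inside that range. Taking 1.8 kcal/mol off the electronic barrier of each of these steps gave the one with zero-point energy to within 1.4 kcal/mol in at least four cases in five: the margin to keep. What the median correction gives here, 80.1 kcal/mol, misses the computed 79.9 kcal/mol by 0.2 kcal/mol: inside the margin.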